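`F[C:4]([CH:6]=[CH2:7])=[CH2:5].C/[N:1]=[CH:9]/C1CC1`

What does the group on C4 of the diene do to the barrier of its cycloaddition with an imine across the fluoro, chloro, bromo and methoxy members?

In the diene `[CH2:7]=[CH:6][C:4](=[CH2:5])F` a fluorine atom sits on C4. This inner carbon is bonded to the terminal methylene C5 and to C6, which carries the second terminal methylene, C7. In the imine `C/[N:1]=[CH:9]/C1CC1` a methyl group sits on N1, and C9 bears a hydrogen and a cyclopropyl group. This imine is common to all four members. The other dienes, `[CH2:7]=[CH:6][C:4](=[CH2:5])Cl`, `[CH2:7]=[CH:6][C:4](=[CH2:5])Br` and `[CH2:7]=[CH:6][C:4](=[CH2:5])OC`, carry their own group at the same place. Three members thus put a single halogen atom on C4, while the methoxy member puts there an oxygen that carries a methyl group. The varied group stands one bond from C5 and one bond from C6. The fluoro member is drawn as `F[C:4]([CH:6]=[CH2:7])=[CH2:5].C/[N:1]=[CH:9]/C1CC1>>C[N:1]1[CH2:7][CH:6]=[C:4](F)[CH2:5][C@H:9]1C1CC1`.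

In every member two bonds form, C5-C9 and C7-N1, so a ring of six atoms closes. C4-C6 rises to a double bond. C5-C4 drops to a single bond, C6-C7 drops to a single bond, and C9-N1 drops to a single bond.

From these structures the forecaster reasoned that the diene would supply the electrons and the imine would accept them. It reasoned that the members would then differ in how much the group on C4 would push electron density onto C5. The forecaster expected that the oxygen lone pair of the methoxy group would feed into the diene and concentrate density on C5. That should give the methoxy member the lowest barrier of the four. The forecaster judged that fluorine would drain the diene most and would give the highest barrier. Chlorine should withdraw less, and bromine should withdraw less still. The large soft lone pairs of bromine should also stabilize the partial cationic character expected near C4 and C6. The forecaster expected that the bromo member would stay below the chloro member, and that the chloro member would stay below the fluoro member.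

For the calculation, what follows is electronic energy at ωB97M-V/def2-TZVP on geometries from B3LYP-D3(BJ)/def2-SVP in the gas phase, with each barrier counted from the separated molecules, wherever nothing else is named. Each member's transition state is the endo one; the exo paths are not compared here. The blind forecast that the barriers would rise in the order the methoxy member, the bromo member, the chloro member and the fluoro member does not hold: in rising order of the barrier in electronic energy above the separated molecules at ωB97M-V/def2-TZVP//B3LYP-D3(BJ)/def2-SVP in the gas phase: the bromo member, 25.4 kcal/mol, and the chloro member, 25.6 kcal/mol, and the fluoro member, 26.0 kcal/mol, about the same; the methoxy member, 27.7 kcal/mol. The spread comes to a range of 2.3 kcal/mol between the lowest and the highest value of the barrier in electronic energy above the separated molecules at ωB97M-V/def2-TZVP//B3LYP-D3(BJ)/def2-SVP in the gas phase in the series.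

Does the reaction energy vary across these members? In rising order of the reaction energy in electronic energy between the separate, relaxed molecules of the two sides at ωB97M-V/def2-TZVP//B3LYP-D3(BJ)/def2-SVP in the gas phase: the bromo member, -34.5 kcal/mol, and the chloro member, -34.3 kcal/mol, about the same; the fluoro member, -33.0 kcal/mol, and the methoxy member, -33.0 kcal/mol, about the same.

The bonds at the transition state come next. For these, bond orders are Wiberg bond orders in the IAO basis, at B3LYP-D3(BJ)/def2-SVP. On distances, in rising order of the length of C5-C9 at the transition state: the methoxy member, 2.20 Å; the fluoro member, 2.31 Å, and the chloro member, 2.32 Å, about the same; the bromo member, 2.37 Å. For the bond to nitrogen, in rising order of the length of C7-N1 at the transition state: the bromo member, 1.92 Å, and the chloro member, 1.94 Å, and the fluoro member, 1.94 Å, about the same; the methoxy member, 2.02 Å.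

How far has C5-C9 come? In rising order of the share of its change in bond order that C5-C9 has made at the transition state: the bromo member, 30%, and the chloro member, 33%, and the fluoro member, 34%, about the same; the methoxy member, 40%. Turning to the bond to nitrogen, C7-N1 stands at 49% of its change in bond order at the transition state of the fluoro member, C7-N1 stands at 49% of its change in bond order at the transition state of the chloro member, and C7-N1 stands at 50% of its change in bond order at the transition state of the bromo member. In the remaining member, C7-N1 stands at 44% of its change in bond order at the transition state of the methoxy member, and C7-N1 and C5-C9 are about equally far along at the transition state of the methoxy member. As for its place on the path, the transition state is central in all four members.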